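The eye goes at once to one ring carbon in `CO[c:7]1[cH:9][cH:1]c([C@]2(C#N)C[C@H]3C[C@@H](C(O)=O)C[C@H]3C2)cc1OC(C)C.[CH3:3]>>OC(=O)[C@H]1C[C@@H]2[C@H](C1)C[C@@](C1C=C(OC(C)C)[C:7]([C@H:9]([CH:1]=1)[CH3:3])OC)(C2)C#N`: C9 carries a hydrogen, and the new bond C9-C3 forms there. The ring has six members. C7 bears the methoxy group, its other ring neighbour bears the isopropoxy group, and C1 stands next to the ring carbon that carries the bicyclic unit with its cyano and carboxylic acid groups. In the product as drawn, C9 bears a hydrogen and the methyl carbon C3, C7-C9 and C9-C1 are both single bonds, and C7 carries the unpaired electron. The drawing shows an addition of a small carbon radical to a ring carbon of a six-membered aromatic ring.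

The forecaster reasoned that C9 would become tetrahedral and that the ring would give up its aromatic character as the price of the new bond. The forecaster judged the methyl radical small, reactive and nearly neutral; it expected a long forming bond at the saddle point. The forecaster reasoned that addition at C9 would put unpaired spin on C7, on C1 and on the ring carbon para to C9. It thought that the methoxy oxygen next to C7 would give some stabilisation. The forecaster argued that an electron-rich ring would be a somewhat better partner (probably a mistake on polar grounds, as the methyl radical is usually counted mildly nucleophilic); it judged that effect small for a radical with weak polar preference. The distant bicyclic acid and cyano groups should matter hardly at all. The forecaster reasoned from the parent addition to benzene and expected this substituted position to lie a little lower. For C9-C3 at the saddle point it expected a length typical of an early radical addition to an arene.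

Gas-phase electronic energy is meant, counted from the isolated molecules. OrbMol v2 (a neural network potential) yielded the energies and geometries. The calculation arrives at a 9.1 kcal/mol barrier; the blind guess of 7.0 kcal/mol for the barrier lies 2.1 kcal/mol under the calculated value. The energy balance of the whole step is a reaction energy of -14.7 kcal/mol between the separate, relaxed molecules of the two sides. The path was followed from a single initial conformer.

Geometry comes next, and the ring bonds at C9 are the place to look. The reactant has C7-C9 at 1.38 Å at the path's start and C9-C1 measuring 1.40 Å at the path's reactant end. The transition state has C7-C9 measuring 1.41 Å in the transition state and C9-C1 measuring 1.42 Å at the transition state. The product has C7-C9 of length 1.50 Å at the product end, C9-C1 measuring 1.50 Å at the path's end and C9-C3 measuring 1.55 Å at the product end of the path. The new bond itself appears in the transition state with C9-C3 at 2.16 Å at the saddle, and the forecast of 2.28 Å for C9-C3 is 0.12 Å longer than the calculated value. The potential approximates ωB97M-V with def2-TZVPD. The energy of the separated reactants was raised by four tenths of a kcal/mol, a correction fitted to DFT on like steps.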